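Two bonds have to be made, and the drawing of `C/[N:9]=[N+:4](\C)[N-:3]C(=O)C(F)(F)F.COC(=O)[CH:2]=[CH2:1]>>COC(=O)[C@H:2]1[N:9](C)[N:4](C)[N:3](C(=O)C(F)(F)F)[CH2:1]1` names them: N9-C2 forms and N3-C1 forms. No bond is drawn as breaking, yet N9-N4 drops to a single bond, and C2-C1 drops to a single bond. The atoms N9, N4, N3, C1 and C2 end up in a ring of five. The transition state in this calculation is exo, with the ester carbonyl group s-trans to the reacting C2-C1 double bond.

The step drawn here, read from left to right, is a 1,3-dipolar cycloaddition of an azimine to an alkene.

A sceptic asks one thing of this step: how high is the climb from the two separate molecules to that transition state? Something else has to be known before that question has an answer: high in what kind of energy, and counted from where? The saddle point is one structure, yet its barrier can be quoted as several numbers, each correct for what it claims. Which way does each added term move it, and by how much?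

The convention has to come first. The level is ωB97M-V/def2-TZVP//B3LYP-D3(BJ)/def2-SVP in the gas phase and the energies are given in electronic energy, unless something else is named; a barrier is counted from the separated molecules. On that footing, the step has a barrier in electronic energy above the separated molecules at ωB97M-V/def2-TZVP//B3LYP-D3(BJ)/def2-SVP in the gas phase that comes to 6.5 kcal/mol.

Zero-point energy is the vibrational energy that molecules keep even at absolute zero, and a bare electronic energy leaves it out. What happens once it is counted? The calculation arrives at a barrier in electronic energy with zero-point energy above the separated molecules at ωB97M-V/def2-TZVP//B3LYP-D3(BJ)/def2-SVP in the gas phase that comes to 8.0 kcal/mol.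

What does enthalpy say? The saddle point stands at a barrier in enthalpy above the separated molecules at ωB97M-V/def2-TZVP//B3LYP-D3(BJ)/def2-SVP in the gas phase that comes to 7.3 kcal/mol. Going from electronic energy to enthalpy at B3LYP-D3(BJ)/def2-SVP in the gas phase moves the barrier, counted from the separated molecules, by 0.8 kcal/mol, which counts as about the same.

Now the free energy, where the treatment of low modes and the standard state both have to be named. The harmonic treatment brings a barrier in free energy (harmonic, 1 atm) above the separated molecules at ωB97M-V/def2-TZVP//B3LYP-D3(BJ)/def2-SVP in the gas phase that comes to 22.6 kcal/mol. Going from electronic energy to free energy (harmonic, 1 atm) at B3LYP-D3(BJ)/def2-SVP in the gas phase raises the barrier, counted from the separated molecules, by 16.1 kcal/mol.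

Does the treatment of the low modes matter? With it, the step shows a barrier in free energy (low modes after Grimme, 1 atm) above the separated molecules at ωB97M-V/def2-TZVP//B3LYP-D3(BJ)/def2-SVP in the gas phase that comes to 22.9 kcal/mol.

And the standard state? Moved to the other reference, the harmonic treatment brings a barrier in free energy (harmonic, 1 M) above the separated molecules at ωB97M-V/def2-TZVP//B3LYP-D3(BJ)/def2-SVP in the gas phase that comes to 20.7 kcal/mol. The treatment of the low modes at that reference yields a barrier in free energy (low modes after Grimme, 1 M) above the separated molecules at ωB97M-V/def2-TZVP//B3LYP-D3(BJ)/def2-SVP in the gas phase that comes to 21.0 kcal/mol.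

Where does the step lead? The path ends with a -32.8 kcal/mol reaction energy in electronic energy between the minima at the two ends of the path at ωB97M-V/def2-TZVP//B3LYP-D3(BJ)/def2-SVP in the gas phase. The calculation also reports a -27.6 kcal/mol reaction energy in electronic energy between the minima at the two ends of the path at B3LYP-D3(BJ)/def2-SVP in the gas phase.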